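The forecaster saw what a chemist sees on a reaction scheme: the starting structures, the product, the bonds that change, the level, the medium and the question. It saw no number from the calculation: no energy, no distance, no bond order. The scheme is `[N-:1]=[N+:3]=[O:5].CC(C)[C:2]1=[CH:8]CCC1>>CC(C)[C@:2]12CCC[C@H:8]1[N:1]=[N:3][O:5]2`. The step drawn here, read from left to right, is a 1,3-dipolar cycloaddition of nitrous oxide to an alkene. Partner A is `[N-:1]=[N+:3]=[O:5]`, which bears N1, N3 and O5, and partner B is `CC(C)[C:2]1=[CH:8]CCC1`, which bears C2 and C8.

Partner A is a chain of three atoms, with N3 in the middle, N1 at one end and O5 at the other. The drawing puts a formal negative charge on N1 and a formal positive charge on N3. Partner B is a five-membered carbon ring with a double bond between C2 and C8. C2 carries the isopropyl group and has no hydrogen, while C8 carries one hydrogen. The two ends of the chain have to reach the two ends of the double bond: O5 goes to C2 and N1 goes to C8. O5-C2 forms, N1-C8 forms, and C2-C8 and O5-N3 each drop to a single bond. The product keeps the carbon ring and gains a second five-membered ring fused to it, built from C2, C8, N1, N3 and O5.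

What would a reader make of this with nothing else to go on? The forecaster judged partner A to be a sluggish and very stable dipole. It reasoned that this would raise the barrier, and that the ring of partner B and the donating isopropyl group would lower it a little. The forecaster reasoned that O5 would be the electrophilic end of partner A and that N1 would be the nucleophilic end, which is probably mistaken, since nitrous oxide is usually electrophilic at the end nitrogen and nucleophilic at the oxygen. It expected positive charge to build up at the isopropyl-bearing carbon C2. It thought that this charge would let O5-C2 stay long, and that N1-C8 would be well formed by then. The forecaster concluded that O5-C2 should be clearly the longer of the two at the transition state. The forecaster reasoned that an exothermic step with an intrinsically high barrier should have a transition state neither very early nor late. It concluded that the transition state would be central.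

The calculation takes over from here. Starting with the overall course, the path has a single stage. Unless something else is named, an energy here is an electronic energy at ωB97M-V/def2-TZVP on geometries from B3LYP-D3(BJ)/def2-SVP in the gas phase and a barrier is counted from the complex of the two partners. The climb itself comes out as a barrier that comes to 28.7 kcal/mol above the complex of the two partners, in electronic energy at ωB97M-V/def2-TZVP//B3LYP-D3(BJ)/def2-SVP in the gas phase. The blind forecast of 27.0 kcal/mol for the barrier in electronic energy above the complex of the two partners at ωB97M-V/def2-TZVP//B3LYP-D3(BJ)/def2-SVP in the gas phase lies 1.7 kcal/mol under the calculated value and counts as a hit. The step closes with a -14.8 kcal/mol reaction energy between the minima at the two ends of the path, in electronic energy at ωB97M-V/def2-TZVP//B3LYP-D3(BJ)/def2-SVP in the gas phase.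

Turning to the frontier orbitals of the separate partners, the calculation places the HOMO of partner B at -6.3 eV at B3LYP-D3(BJ)/def2-SVP and the LUMO of partner A at -0.5 eV at B3LYP-D3(BJ)/def2-SVP. The gap from the HOMO of partner B to the LUMO of partner A at B3LYP-D3(BJ)/def2-SVP, 5.8 eV, is smaller than the gap from the HOMO of partner A to the LUMO of partner B at B3LYP-D3(BJ)/def2-SVP, 10.0 eV.

Next come the distances. For the oxygen side, the calculation has an O5-C2 distance of 1.46 Å at the product end of the path and an O5-C2 distance of 2.19 Å at the transition state. The forecast of 2.40 Å for O5-C2 is 0.21 Å longer than the calculated value. On the nitrogen side the optimised structures give an N1-C8 distance of 1.47 Å at the product end of the path and an N1-C8 distance of 2.02 Å at the transition state. The forecast of 2.05 Å for N1-C8 is 0.03 Å longer than the calculated value and counts as a hit.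

The last question concerns the bonds themselves. The charges are IAO charges and the bond orders are of Wiberg's kind, in the IAO basis, at B3LYP-D3(BJ)/def2-SVP. The new bonds show an O5-C2 bond order of 0.27 at the transition state and an N1-C8 bond order of 0.42. The bonds of the partners show an O5-N3 bond order of 1.39, a C2-C8 bond order of 1.44 and an N1-N3 bond order of 2.09. O5-C2 stands at 30% of its change in bond order, and N1-C8 stands at 43% of its change in bond order. The two forming bonds have made 36% of their change in bond order on average, and the calculation adds a synchronicity of 0.82 at the transition state. The blind forecast that the transition state would be central does not hold: the transition state is early.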